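`C[C:1]1=[C:2](F)[C@H:8]2CC[C@@H:3]1[C:4]2=[O:5]`

In both ketones a carbonyl carbon, C4, bridges the two bridgeheads C3 and C8. Two methylene groups link these bridgeheads on one side, and on the other side stands the double bond between C1 and C2. C1 is joined to C3 and carries a methyl group in both members. C2 is joined to C8 and carries the group that varies: fluorine in the fluoro member, `C[C:1]1=[C:2](F)[C@H:8]2CC[C@@H:3]1[C:4]2=[O:5]`, and an aryl ring in the 3-fluorophenyl member, `C[C:1]1=[C:2](c2cccc(F)c2)[C@@H:8]2CC[C@H:3]1[C:4]2=[O:5]`. On heating or otherwise, the drawn change is the same for both. The bonds C8-C4 and C3-C4 break, carbon monoxide leaves, C4-O5 rises to a triple bond, C8-C2 and C1-C3 rise to double bonds, and C2-C1 drops to a single bond. The varied group therefore stands on an atom that keeps all its neighbours, directly beside C8, which loses its bond to C4.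

From the structures one would expect the aryl ring to share its pi system with the diene that develops as the bridge leaves. The forecaster reasoned that this conjugation would grow toward the transition state. The fluorine on the aryl ring was thought to matter hardly at all. Fluorine directly on C2 should offer only weak pi donation to the developing system. The forecaster argued that its inductive pull would weaken the release of the bridge bond at C8. The forecaster concluded that the 3-fluorophenyl member would have the lower barrier; it reasoned that the gap should stay narrow since the group was not at the bonds that break.

Unless something else is named, an energy here is an electronic energy at ωB97M-V/def2-TZVP on geometries from B3LYP-D3(BJ)/def2-SVP in the gas phase, and a barrier is counted from the reactant at its lowest located minimum. The blind forecast that the 3-fluorophenyl member would have the lower barrier does not hold: the barrier in electronic energy above the reactant at its lowest located minimum at ωB97M-V/def2-TZVP//B3LYP-D3(BJ)/def2-SVP in the gas phase for the fluoro member, 37.2 kcal/mol, is lower than that for the 3-fluorophenyl member, 39.3 kcal/mol. As to the size of the difference, the blind forecast of 1.5 kcal/mol for the gap by which the 3-fluorophenyl member would lie below the other, both barriers taken in electronic energy above the reactant at its lowest located minimum at ωB97M-V/def2-TZVP//B3LYP-D3(BJ)/def2-SVP in the gas phase, came out 3.6 kcal/mol too large. In the calculation, the barrier in electronic energy above the reactant at its lowest located minimum at ωB97M-V/def2-TZVP//B3LYP-D3(BJ)/def2-SVP in the gas phase of the fluoro member lies 2.1 kcal/mol below that of the 3-fluorophenyl member.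

Now the transition states. Charges are IAO charges and bond orders are Wiberg bond orders in the IAO basis, at B3LYP-D3(BJ)/def2-SVP. The transition state is central in both members. C8 is the bridgehead beside the varied group. The bond to ask about next is C8-C4. C8-C4 at the transition state of the fluoro member, 2.16 Å, is longer than that bond at the transition state of the 3-fluorophenyl member, 2.04 Å. The partner bond is C3-C4 at the other bridgehead, and there C3-C4 at the transition state of the fluoro member, 2.01 Å, is shorter than that bond at the transition state of the 3-fluorophenyl member, 2.16 Å. Read within each member, C8-C4 at the transition state of the fluoro member, 2.16 Å, is longer than C3-C4, 2.01 Å, and C3-C4 at the transition state of the 3-fluorophenyl member, 2.16 Å, is longer than C8-C4, 2.04 Å. On C8 itself, the charge on C8 at the transition state of the 3-fluorophenyl member, -0.11 e, is more positive than that at the transition state of the fluoro member, -0.17 e. Elsewhere in the bridge, the two members are about the same in the charge on C3 and the charge on C4, all at the transition state.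

The step ends in carbon monoxide and the ring diene. At that end, the reaction energy in electronic energy between the separate, relaxed molecules of the two sides at ωB97M-V/def2-TZVP//B3LYP-D3(BJ)/def2-SVP in the gas phase for the fluoro member, 5.6 kcal/mol, is lower than that for the 3-fluorophenyl member, 10.1 kcal/mol. For comparison, the barrier in electronic energy above the reactant at its lowest located minimum at B3LYP-D3(BJ)/def2-SVP in the gas phase for the 3-fluorophenyl member, 36.5 kcal/mol, is higher than that for the fluoro member, 34.0 kcal/mol.

Which distance at the transition state goes along with the barrier in this pair?

In this pair the lower barrier in electronic energy above the reactant at its lowest located minimum at ωB97M-V/def2-TZVP//B3LYP-D3(BJ)/def2-SVP in the gas phase goes with the shorter C3-C4 distance at the transition state.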